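`CO[C:6]1=[C:9](COC(C)=O)[C@H:1]2CC[C@@H:2]1[C:8]2=[O:7]>>CO[C:6]1=[CH:2]CC[CH:1]=[C:9]1COC(C)=O.[C-:8]#[O+:7]`

`CO[C:6]1=[C:9](C=O)[C@H:1]2CC[C@@H:2]1[C:8]2=[O:7]>>CO[C:6]1=[CH:2]CC[CH:1]=[C:9]1C=O.[C-:8]#[O+:7]`

Read from left to right, both reactions drawn here are of one class: each is a cheletropic loss of carbon monoxide from a cyclic ketone to a diene.

What stays the same in both the acetoxymethyl member and the formyl member: the skeleton, a bicyclic ketone with two bridgehead carbons, C1 and C2. Three bridges link them: the carbonyl carbon C8 with its oxygen O7, the alkene carbons C9 and C6, and a saturated chain of two methylene groups. C9 is bonded to C1 and C6 to C2, and C6 carries a methoxy group in both molecules.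

The bond changes are shared as well. C1-C8 breaks and C2-C8 breaks, and no new bond joins atoms that were apart. C1-C9 rises to a double bond, C6-C2 rises to a double bond, C8-O7 rises to a triple bond, and C9-C6 drops to a single bond. C8 and O7 leave as carbon monoxide, one molecule of it from either member.

The one group that differs stands on C9. The acetoxymethyl member has a methylene carbon there, bonded through oxygen to an acetyl group; the formyl member has an aldehyde carbon bonded directly to C9. C9 holds neither breaking bond, but it is an atom of two bonds that change order, and it is the direct neighbour of C1, which loses its bond to C8.

The organic product of each member is a six-membered carbon ring with two conjugated double bonds. In it, the methoxy group remains on C6 and the varied group on C9.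

The kind of energy and the level stay the same throughout: electronic energy, at B3LYP-D3(BJ)/def2-SVP; one set of geometries, from the gas phase, serves both media; which barrier is the lower is said only for gaps over 1.0 kcal/mol; for either member a barrier is the height above the reactant at its lowest located minimum.

For the acetoxymethyl member the barrier in the gas phase is 31.5 kcal/mol, for the formyl member it is 35.2 kcal/mol: the two lie 3.7 kcal/mol apart, and the acetoxymethyl member has the lower barrier.

In a conductor-like polarizable continuum model of toluene, the acetoxymethyl member has a barrier of 32.9 kcal/mol and the formyl member one of 35.4 kcal/mol; between the two lies a gap of 2.5 kcal/mol, the acetoxymethyl member being the lower.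

From the gas phase to the conductor-like model of toluene the acetoxymethyl member's barrier moves by +1.4 kcal/mol and the formyl member's by +0.2 kcal/mol; the gap between the two, counted as the formyl member's barrier less the acetoxymethyl member's, changes from +3.7 kcal/mol to +2.5 kcal/mol, by 1.2 kcal/mol.

For the 320 pairs counted in this class, which 264 reactions make up, a barrier's move has a median size of 1.1 kcal/mol, a gap's move one of 0.1 kcal/mol, and eight of ten gaps move by no more than 0.3 kcal/mol; among the 131 pairs with a called gap in the gas phase the order is the same in the conductor-like model of toluene for 122, the other way round for none and too close to call for 9; this pair is one of those counted.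

Turning to a further pair of the class, the gap in the gas phase carries over to the conductor-like model of toluene as it is, within 0.3 kcal/mol in eight cases of ten; a single barrier is another matter: its median move, 1.1 kcal/mol, is at least twice the gap's, 0.1 kcal/mol; these numbers leave aside how near the continuum model comes to the truth.

With 1.2 kcal/mol, the move of this pair's gap lies beyond the 0.3 kcal/mol that eight of ten keep; the order of the two holds, with the acetoxymethyl member the lower in the gas phase as in the conductor-like model of toluene.

How often such an estimate holds was counted on some computed cases of the class; for further cases it may hold less often.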